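`O=C1C[O:1][C@H:10]2C[C@@H:2]12>>O=C1C[O+:1]=[C-:10]C[CH2:2]1` is the first reaction; `C[CH2:12][n:3]1[cH:9][n:7][cH:14][cH:4]1>>C[CH2:12][CH:9]1[N:7]=[CH:14][CH:4]=[N:3]1` is the second reaction. Which has the higher barrier, the hydrogen shift with ring opening in the bicyclic ketone or the ethyl shift from nitrogen to carbon in the imidazole, and how does the gap between the two move from electronic energy to free energy?

I start with the first reaction. I read its reactant, `O=C1C[O:1][C@H:10]2C[C@@H:2]12`. It is bicyclic. A five-membered ring holds one oxygen and a ketone carbon. A three-membered ring of carbons shares one edge with it. Now the labels. O1 is the ring oxygen. C10 is bonded to O1 and carries H10. C2 is bonded to the carbonyl carbon and carries a hydrogen of its own. C10 and C2 are the two bridgehead carbons. An unlabelled methylene group joins them and completes the small ring. Another methylene group lies between O1 and the carbonyl carbon.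

What changes? I go bond by bond. C10-C2 breaks; it is the edge that the two rings share. C10-H10 breaks. C2-H10 forms. H10 moves from C10 to C2, from one bridgehead carbon to its neighbour. O1-C10 rises to a double bond. I commit to the list: two bonds break, one forms, one changes its order. At the transition state three of the four named atoms form a ring, and a bond that changes lies outside it.

I read the product, `O=C1C[O+:1]=[C-:10]C[CH2:2]1`. The shared edge is gone and one ring is left. It is six-membered, with one oxygen and five carbons. C2 is now a methylene carbon with two hydrogens, one of them the former H10. C10 has no hydrogen at all. It is drawn with a negative formal charge, and O1 with a positive one. Neither charge was there at the start. The ketone and the two unlabelled methylene groups come through untouched.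

Now the second reaction. I read its reactant, `C[CH2:12][n:3]1[cH:9][n:7][cH:14][cH:4]1`. It is an imidazole, a five-membered ring of two nitrogens and three carbons, with an ethyl group on one nitrogen. The labels again. N3 bears the ethyl group through C12, the methylene carbon. C9 is the ring carbon between N3 and N7. C14 is bonded to N7, C4 is bonded to N3, and C4 and C14 are bonded to each other. Each of the three ring carbons carries one hydrogen. N7 carries nothing outside the ring.

I go bond by bond here too. C12-N3 breaks. C12-C9 forms. The ethyl group steps from the nitrogen to the adjacent ring carbon. The other ring bonds rearrange around it. N3-C4 rises to a double bond. C14-N7 rises to a double bond. N7-C9 drops to a single bond. C4-C14 drops to a single bond. I commit: one bond breaks, one forms, four change their order.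

I read the product, `C[CH2:12][CH:9]1[N:7]=[CH:14][CH:4]=[N:3]1`. C9 now has four single bonds: to C12, to its own hydrogen and to both nitrogens. Two carbon-nitrogen double bonds are drawn, linked by a carbon-carbon single bond. The ring is still five-membered. No formal charge is drawn anywhere.

I set the drawings side by side. In each, a group moves from one atom to the atom next to it. In each, the starting molecule has a five-membered ring with heteroatoms. The migrating atom is a hydrogen in the ketone and a carbon in the imidazole. It starts from carbon in the ketone and from nitrogen in the imidazole. The ketone opens a ring bond and goes from two rings to one; the imidazole keeps its ring atoms joined. The ketone ends with drawn charges, the imidazole ends neutral throughout. I check what moves in each drawing: one or more of the bonds that form or break in the first reaction end at a hydrogen atom, in the second reaction none does; both start from one molecule and end as one.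

Each barrier is counted from the minimum at the reactant end of the path; all stand at ωB97M-V/def2-TZVP on geometries from B3LYP-D3(BJ)/def2-SVP in the gas phase. Zero-point and thermal terms come from a frequency calculation at B3LYP-D3(BJ)/def2-SVP, at 298.15 K. The barrier of the first reaction, kind by kind, in kcal/mol: 63.3 (electronic energy), 60.1 (with zero-point energy), 60.0 (enthalpy), 60.3 (free energy, harmonic, 1 atm), 60.3 (free energy, low modes after Grimme, 1 M). The second reaction's barrier in kcal/mol: electronic energy 58.6; with zero-point energy 56.4; enthalpy 56.2; free energy (harmonic, 1 atm) 56.9; free energy (low modes after Grimme, 1 M) 56.6. Moving the standard state from 1 atm to 1 M leaves both free-energy barriers as they are: in each reaction one species goes in and one saddle point comes out. Apart from the standard state, the last step moves the first reaction's barrier by 0.0 and the second's by -0.3 kcal/mol: the low modes' treatment after Grimme.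

H10 goes from C10 to C2, and among the 830 reactions from one molecule, where a hydrogen goes from carbon to carbon, the zero-point step has a median of -3.7 and its first and last tenth at -5.2 and -2.7 kcal/mol: the first reaction's, -3.2 kcal/mol, lies between these two tenths. In the ethyl shift the bonds that form or break join C12, C9 and N3: -2.2 kcal/mol is the second reaction's zero-point step; the 5,257 reactions from one molecule with no hydrogen among the atoms whose bonds form or break have a median of -1.9, with the first tenth at -3.3 and the last at -0.8 kcal/mol: it lies between the two tenths. Side by side, hydrogen shift and ethyl shift: adding zero-point energy moves the first reaction's barrier by -3.2 and the second reaction's by -2.2 kcal/mol: the first reaction's step is the lower by 1.0 kcal/mol. Counting bonds to hydrogen off the drawings, I get six in the bicyclic ketone and eight in the ethylimidazole; the first reaction has six modes above 2,500 cm-1 in the reactant and five at the saddle point; the second has eight and eight; in both the first count equals the number of bonds to hydrogen atoms. C10-H10 is the bond to hydrogen that breaks in the ketone; the modes above 2,500 cm-1 move the first reaction's barrier by -4.6 and the second's by +0.2 kcal/mol: the first reaction's part is the lower by 4.8 kcal/mol; all other modes together move the first's by +1.4 and the second's by -2.4 kcal/mol. Across pairs built like mine, the zero-point step is the lower where a hydrogen is among the atoms whose bonds form or break, as in 79 of 100 pairs of this kind. In the first reaction the bond to hydrogen that is being broken has lost its stiff stretch at the saddle point: that motion has become the way over the barrier; half a quantum of a stretch near 3,000 cm-1, some 4 kcal/mol, is no longer there to be paid. Back to the hydrogen shift in the bicyclic ketone and the ethyl shift in the imidazole: counted as the first reaction's barrier less the second's, the gap is +4.7 kcal/mol in electronic energy and +3.7 kcal/mol in free energy (low modes after Grimme, 1 M): it has moved by no more than 1.0 kcal/mol.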